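What stands on the reacting atoms, as drawn? The step is `c1cc([C:9]2=[CH:1][C@@H:7]3O[C@H:3]2[CH:4]=[CH:2]3)co1>>[CH:2]#[CH:4].c1cc(-[c:9]2[cH:3]o[cH:7][cH:1]2)co1`. Start with the cage on the left. The bridgeheads C3 and C7 are linked through one oxygen atom. Each of them also carries one hydrogen. C3 is bonded to C9, and C9 bears a furan ring, attached through a ring carbon that has no bond to that ring's oxygen. C7 is bonded to C1, which carries only hydrogen, and a double bond joins C9 and C1. The other bridge is plainer: C4 sits on C3, C2 sits on C7, each carries one hydrogen, and a double bond joins them. So the two bridgeheads differ in their neighbours, and the furan ring stands one atom away from C3.

The step drawn here, read from left to right, is a retro-Diels-Alder loss of an alkyne from a 7-oxanorbornadiene to a furan.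

Which bonds have to go? C3-C4 breaks and C7-C2 breaks, and these are the only two bonds that break. C4 and C2 leave with their hydrogens as `C#C`. C3, C9, C1, C7 and the bridging oxygen stay joined in a ring, and the molecule left behind is `c1cc(-c2ccoc2)co1`. That molecule holds two five-membered rings, each with one oxygen atom, linked by a single bond.

From these structures the forecaster expected a single concerted transition state, with both bonds lengthening at once and with no intermediate on the way. The forecaster reasoned, mistakenly, that the pi character developing at C3 would spread through C9 into the furan ring; C9 is the middle carbon of an allyl unit, so a charge or radical at C3 would spread to C1 instead. It reasoned, again mistakenly, that C7 would have no such outlet (C7 does have one, through the double bond between C1 and C9), and on that basis it expected C3-C4 to run ahead of C7-C2. The forecaster argued that the new furan on the product side would keep the transition state from being late. It argued that two strong carbon-carbon bonds would need much stretching before that gain was felt, and it concluded that the transition state would be central. The forecaster reasoned that losing the alkyne would be demanding, and it judged that the oxygen bridge and the forming furan should ease that cost somewhat.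

What, then, has to be known? How high is the barrier, where does its top lie on the path, and how do the two breaking bonds stand against each other? Before any of that can be answered, the terms need fixing. Energies are given in electronic energy at B3LYP-D3(BJ)/def2-SVP in the gas phase, unless something else is named, and a barrier is counted from the minimum at the reactant end of the path. Charges are IAO charges and bond orders are Wiberg bond orders in the IAO basis.

Begin with the atoms of C3-C4 and C7-C2 near the start of the stretch. At 4% of the stretch of the path in which the bonds change the electronic energy at B3LYP-D3(BJ)/def2-SVP in the gas phase is 6.8 kcal/mol above the minimum at the reactant end of the path, with C3-C4 at 1.64 Å (bond order 0.91), C7-C2 at 1.73 Å (0.88).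

Next comes the question of height. The calculation finds a barrier in electronic energy above the minimum at the reactant end of the path at B3LYP-D3(BJ)/def2-SVP in the gas phase that comes to 36.8 kcal/mol. A second level of theory shows a barrier in electronic energy above the minimum at the reactant end of the path at ωB97M-V/def2-TZVP//B3LYP-D3(BJ)/def2-SVP in the gas phase that comes to 41.5 kcal/mol. Now for the figure named in advance: the blind forecast of 36.0 kcal/mol for the barrier in electronic energy above the minimum at the reactant end of the path at B3LYP-D3(BJ)/def2-SVP in the gas phase lies 0.8 kcal/mol under the calculated value and counts as a hit.

Where on the path does the top stand? The transition state lies at 52% of the stretch of the path in which the bonds change. The blind forecast that the transition state would be central holds: judged by how far the bond changes have come, the transition state is central.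

What do the two breaking bonds look like in that region? At 51% of the stretch of the path in which the bonds change the electronic energy at B3LYP-D3(BJ)/def2-SVP in the gas phase is 36.8 kcal/mol above the minimum at the reactant end of the path, with C3-C4 at 2.08 Å (bond order 0.44), C7-C2 at 2.20 Å (0.39).

A single point cannot answer the question of sequence, so each bond has to be followed on its own. C3-C4 reaches half of its change at 47% of the stretch of the path in which the bonds change, and C7-C2 reaches half of its change at 43% of that stretch. The blind forecast that C3-C4 would change before C7-C2 along the path stays open: the calculation does not settle it.

And what of the profile as a whole: is there any stop on the way? The forecast that the path would run in one stage holds: the path runs in one stage.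

One more look at C3-C4 and C7-C2 remains, towards the close of the stretch. At 98% of the stretch of the path in which the bonds change the electronic energy at B3LYP-D3(BJ)/def2-SVP in the gas phase is 21.0 kcal/mol above the minimum at the reactant end of the path, with C3-C4 at 2.59 Å (bond order 0.06), C7-C2 at 2.65 Å (0.05). The point at 98% of that stretch is not the path's end: its energy stands 9.8 kcal/mol above the minimum at the product end of the path. The step carries a reaction energy in electronic energy between the minima at the two ends of the path at B3LYP-D3(BJ)/def2-SVP in the gas phase that comes to 11.2 kcal/mol.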